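How high is the barrier for this step on copper? The answer begins with the drawing, which sets the starting complex and the product on either side of the step: `[CuH:1]<-1(<-[CH2:3]=[CH:5]1CNC([C@@H](C(C)C)N(C(c1cccnc1)=O)Cc1ccncc1)=O)<-[C:4]1N(C)C(=C(N1C)C)C>>[Cu:1](<-[C:4]1N(C(=C(N1C)C)C)C)[C@@H:5](CNC([C@H](N(C(c1cnccc1)=O)Cc1ccncc1)C(C)C)=O)[CH3:3]`. As drawn, the step is an insertion of an alkene into a copper-hydrogen bond that leaves copper on the inner carbon. Read the left side of the drawing first. Cu1 carries the hydride H1 and also holds the alkene C3-C5 side-on, with C3 as the terminal methylene and C5 as the inner carbon. C5 bears a long chain, joined through an amide, with an isopropyl group along the way and a pair of nitrogen-containing aromatic rings at its end. In the drawing the metal touches only C3 and C5 of this chain. At the start Cu1 holds a tetramethyl imidazolylidene carbene. On the right side, C3 is a methyl group and C5 is a secondary carbon with the metal on it, and the carbene carbon C4 stays in place. The moving atom is H1, and the change sits at Cu1, C3 and C5. In the drawing C3-H1 forms while Cu1-H1 and Cu1-C3 break. A neural network potential named OrbMol v2 provided the energies and geometries; OrbMol v2 imitates ωB97M-V/def2-TZVPD, and a small network taught at that level on similar steps corrected both geometries and energies.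

The drawing leaves some matters open. Which carbon of the alkene receives H1, and what settled that? The direction of addition was fixed by the drawing and not chosen by the calculation, and the direction that puts Cu1 on C3 is not covered here. Is the alkene the group that takes the hydride first, given the amide and the aromatic rings elsewhere in the molecule? Whether the hydride would take another group of the molecule first was not examined. What spin does the complex carry? The complex was computed as a singlet at all three points.

Now the three points, beginning with the hydride on the metal. Cu1-H1 is 1.57 Å before the step and 1.60 Å at the saddle point. Next comes the contact between the metal and the terminal carbon. Before the step Cu1-C3 is 2.01 Å, at the saddle point 2.01 Å, after the step 3.01 Å. The new bond to the hydrogen follows. C3-H1 goes from 1.56 Å at the saddle point to 1.09 Å after the step. The carbon pair of the former alkene gives its own reading. C5-C3 is 1.39 Å before the step, 1.45 Å in the transition structure and 1.53 Å after the step. The metal then has two carbons to report. Cu1-C5 is 1.96 Å after the step, and Cu1-C4 is 1.91 Å in the transition structure and 1.94 Å after the step.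

Energies come last. The zero is the first minimum, in gas-phase electronic energy. The answer to the opening question is a 13.9 kcal/mol barrier. One starting conformer stands behind the barrier. Counted from the start, the final form is 18.1 kcal/mol lower. The electronic energies include no zero-point energy, and a hydrogen moves in this step.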